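`C/[N+:2]([CH2-:5])=[CH:8]/[C:1](C)=O.c1coc(C[C:6]#[CH:4])n1`

Notes to self, structures before anything else. In the first partner, C8 carries one hydrogen and an acetyl group, whose carbonyl carbon is C1, and C8 is drawn doubly bonded to N2. N2 has a formal plus charge and a methyl group. Its remaining neighbour is C5, a methylene end with a formal minus charge. In the second partner, C4 is the terminal alkyne carbon, with one hydrogen, and C6 is the internal one. C6 carries a methylene linker that leads to an oxazole ring, attached at the ring carbon between oxygen and nitrogen.

Written out, the step is `C/[N+:2]([CH2-:5])=[CH:8]/[C:1](C)=O.c1coc(C[C:6]#[CH:4])n1>>C[N:2]1[CH2:5][C:6](Cc2ncco2)=[CH:4][C@@H:8]1[C:1](C)=O`.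

As drawn, from left to right, this step is a 1,3-dipolar cycloaddition of an azomethine ylide to an alkyne.

Reading the two sides against each other, C8 ends up bonded to C4 and C5 ends up bonded to C6, so two bonds form. C4-C6 is drawn as a triple bond on the left and as a double bond on the right, and N2-C8 goes from a double bond to a single bond. The product has one new ring of five atoms, and the nitrogen with the methyl group is a member of it. N2 and C5 carry no formal charge on the right. C4 keeps its hydrogen, C6 keeps the linker, and C8 keeps the acetyl group. The oxazole ring is drawn the same on both sides. The product is drawn with one defined stereocentre, at C8.

Now the numbers. Unless something else is named, an energy here is an electronic energy at B3LYP-D3(BJ)/def2-SVP in the gas phase and a barrier is counted from the complex of the two partners. By bond order is meant the Wiberg bond order in the IAO basis, by charge the IAO charge. The path has a single stage.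

Look at C8 and C4, then C5 and C6. The point at 3% of the stretch of the path in which the bonds change has an electronic energy at B3LYP-D3(BJ)/def2-SVP in the gas phase of 5.2 kcal/mol above the complex of the two partners, with 2.74 Å for C8-C4 (bond order 0.06), 2.66 Å for C5-C6 (0.08).

Where does the transition state lie? The transition state is reached at 28% of the stretch of the path in which the bonds change.

How far have the two forming bonds come there? The two forming bonds have made 24% of their change in bond order at the transition state, on average: by that measure (under 40% early, over 60% late) it is early; where it lies on the way, in per cent of the stretch, is another measure.

How high does the transition state stand? The calculation finds a barrier that comes to 9.6 kcal/mol in electronic energy above the complex of the two partners at B3LYP-D3(BJ)/def2-SVP in the gas phase. Beside it stands a barrier that comes to 11.7 kcal/mol in electronic energy above the complex of the two partners at ωB97M-V/def2-TZVP//B3LYP-D3(BJ)/def2-SVP in the gas phase.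

Now back to C8 and C4, then C5 and C6. The point at 98% of the stretch of the path in which the bonds change has an electronic energy at B3LYP-D3(BJ)/def2-SVP in the gas phase of 46.6 kcal/mol below the complex of the two partners, with 1.62 Å for C8-C4 (bond order 0.93), 1.53 Å for C5-C6 (0.98). The path goes on beyond the point at 98% of that stretch: the energy there is still 12.4 kcal/mol above the minimum at the product end of the path. For the step as a whole, the calculation arrives at a reaction energy that comes to -59.0 kcal/mol in electronic energy between the minima at the two ends of the path at B3LYP-D3(BJ)/def2-SVP in the gas phase.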